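Let us begin with what stands on the board: `CC(C)(C)[N+:8](=[CH2:6])[O-:2].N#CC[CH:3]=[CH2:4]>>CC(C)(C)[N:8]1[CH2:6][C@H:3](CC#N)[CH2:4][O:2]1`. N8 carries a tert-butyl group and O2, and it is doubly bonded to C6, a methylene end. The alkene has a methylene end at C4, and its other carbon, C3, bears a cyanomethyl group. As drawn, from left to right, this step is a 1,3-dipolar cycloaddition of a nitrone to an alkene. Two bonds form, C6-C3 and O2-C4, and a ring of five atoms closes through N8. C6-N8 and C3-C4 each drop to a single bond.

The forecaster reasoned that the cyano group sits one carbon away from the alkene and would fail to conjugate with it. The forecaster thought that the double bond would behave as an unactivated terminal alkene. It judged that the tert-butyl group would add a small cost in the approach. The forecaster reasoned that two pi bonds would become two sigma bonds while the dipole would lose its stabilization. It expected an exothermic step from that exchange.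

Before any energy goes on the board, we fix the setting, unless another is named: electronic energy, ωB97M-V/def2-TZVP//B3LYP-D3(BJ)/def2-SVP, the gas phase, with a barrier measured from the separated molecules. The calculation gives a 12.8 kcal/mol barrier above the separated molecules, in electronic energy at ωB97M-V/def2-TZVP//B3LYP-D3(BJ)/def2-SVP in the gas phase. As to the climb, the blind forecast of 15.5 kcal/mol for the barrier in electronic energy above the separated molecules at ωB97M-V/def2-TZVP//B3LYP-D3(BJ)/def2-SVP in the gas phase turned out 2.7 kcal/mol too high.

Now we go through the kinds of energy. Zero-point energy is the vibrational energy a molecule keeps even in its lowest state. Bringing it in, we write a 14.5 kcal/mol barrier above the separated molecules, in electronic energy with zero-point energy at ωB97M-V/def2-TZVP//B3LYP-D3(BJ)/def2-SVP in the gas phase. For enthalpy the board carries a 13.8 kcal/mol barrier above the separated molecules, in enthalpy at ωB97M-V/def2-TZVP//B3LYP-D3(BJ)/def2-SVP in the gas phase. Free energy brings us to a 27.5 kcal/mol barrier above the separated molecules, in free energy (harmonic, 1 atm) at ωB97M-V/def2-TZVP//B3LYP-D3(BJ)/def2-SVP in the gas phase. Low modes treated after Grimme give a 28.2 kcal/mol barrier above the separated molecules, in free energy (low modes after Grimme, 1 atm) at ωB97M-V/def2-TZVP//B3LYP-D3(BJ)/def2-SVP in the gas phase. A change of standard state takes us to a 25.6 kcal/mol barrier above the separated molecules, in free energy (harmonic, 1 M) at ωB97M-V/def2-TZVP//B3LYP-D3(BJ)/def2-SVP in the gas phase. With the low modes treated after Grimme once more, we write a 26.3 kcal/mol barrier above the separated molecules, in free energy (low modes after Grimme, 1 M) at ωB97M-V/def2-TZVP//B3LYP-D3(BJ)/def2-SVP in the gas phase.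

Next we move the zero to the complex of the two partners. From that complex, the calculation has a 21.1 kcal/mol barrier above the complex of the two partners, in electronic energy at ωB97M-V/def2-TZVP//B3LYP-D3(BJ)/def2-SVP in the gas phase. On the same zero, free energy comes to a 23.4 kcal/mol barrier above the complex of the two partners, in free energy (low modes after Grimme, 1 atm) at ωB97M-V/def2-TZVP//B3LYP-D3(BJ)/def2-SVP in the gas phase.

Where does the step lead? The path ends with a -23.0 kcal/mol reaction energy between the minima at the two ends of the path, in electronic energy at ωB97M-V/def2-TZVP//B3LYP-D3(BJ)/def2-SVP in the gas phase. The separated molecules give a -34.7 kcal/mol reaction energy between the separate, relaxed molecules of the two sides, in electronic energy at ωB97M-V/def2-TZVP//B3LYP-D3(BJ)/def2-SVP in the gas phase. The blind forecast of -31.0 kcal/mol for the reaction energy in electronic energy between the separate, relaxed molecules of the two sides at ωB97M-V/def2-TZVP//B3LYP-D3(BJ)/def2-SVP in the gas phase turned out 3.7 kcal/mol too high.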